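Exam question: for the step below, what barrier and what reaction energy does the calculation give, and how far do these numbers differ from one level of theory to another?

In the reactant, `O=C(C(F)(F)F)[C@@H:5]1[CH2:11][C@@H:9]2[CH:3]=[CH:6][C@H:8]1[CH:10]=[CH:2]2`, C5 carries a carbonyl group that bears a trifluoromethyl group, and C5 is bonded to the bridgehead C8 and to the methylene carbon C11. C11 is bonded to C9, the other bridgehead. C8 is also bonded to C6 and C10, C9 to C3 and C2, and C3-C6 and C10-C2 are drawn as double bonds. The whole change as drawn is `O=C(C(F)(F)F)[C@@H:5]1[CH2:11][C@@H:9]2[CH:3]=[CH:6][C@H:8]1[CH:10]=[CH:2]2>>O=C(C(F)(F)F)[CH:5]=[CH2:11].[cH:9]1[cH:3][cH:6][cH:8][cH:10][cH:2]1`. C8-C5 and C9-C11 break, and C5-C11 rises to a double bond. The carbonyl group therefore ends on an alkene carbon, and C9, C3, C6, C8, C10 and C2 end as the ring of benzene.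

As drawn, from left to right, this step is a retro-Diels-Alder loss of an alkene from a bicyclooctadiene to an arene.

The saddle point and the minima on both sides were optimised at B3LYP-D3(BJ)/def2-SVP, and every other level in this answer is a single point on those geometries. What barrier and what reaction energy belong to the level of the optimisation, and how far does each number differ at the other levels?

Unless something else is named, an energy here is an electronic energy at B3LYP-D3(BJ)/def2-SVP in the gas phase, and a barrier is counted from the reactant at its lowest located minimum. For the step in question the calculation finds a barrier of 18.2 kcal/mol in electronic energy above the reactant at its lowest located minimum at B3LYP-D3(BJ)/def2-SVP in the gas phase. Between the two sides it finds a reaction energy of -5.1 kcal/mol in electronic energy between the separate, relaxed molecules of the two sides at B3LYP-D3(BJ)/def2-SVP in the gas phase.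

Three of the other levels share one functional and differ in basis set, and they come in turn. The opening single point yields a barrier of 25.5 kcal/mol in electronic energy above the reactant at its lowest located minimum at M06-2X/6-31G(d)//B3LYP-D3(BJ)/def2-SVP in the gas phase. For the two sides of the step, the same single point yields a reaction energy of 1.5 kcal/mol in electronic energy between the separate, relaxed molecules of the two sides at M06-2X/6-31G(d)//B3LYP-D3(BJ)/def2-SVP in the gas phase. Going from B3LYP-D3(BJ)/def2-SVP to M06-2X/6-31G(d)//B3LYP-D3(BJ)/def2-SVP, in electronic energy in the gas phase, raises the barrier, counted from the reactant at its lowest located minimum, by 7.2 kcal/mol.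

The second basis set brings a barrier of 23.7 kcal/mol in electronic energy above the reactant at its lowest located minimum at M06-2X/6-311+G(d,p)//B3LYP-D3(BJ)/def2-SVP in the gas phase. Its companion number for the two sides is a reaction energy of -1.1 kcal/mol in electronic energy between the separate, relaxed molecules of the two sides at M06-2X/6-311+G(d,p)//B3LYP-D3(BJ)/def2-SVP in the gas phase. Going from B3LYP-D3(BJ)/def2-SVP to M06-2X/6-311+G(d,p)//B3LYP-D3(BJ)/def2-SVP, in electronic energy in the gas phase, raises the barrier, counted from the reactant at its lowest located minimum, by 5.5 kcal/mol.

The third basis set brings a barrier of 23.4 kcal/mol in electronic energy above the reactant at its lowest located minimum at M06-2X/def2-TZVP//B3LYP-D3(BJ)/def2-SVP in the gas phase. The two sides stand at a reaction energy of -3.9 kcal/mol in electronic energy between the separate, relaxed molecules of the two sides at M06-2X/def2-TZVP//B3LYP-D3(BJ)/def2-SVP in the gas phase. Going from B3LYP-D3(BJ)/def2-SVP to M06-2X/def2-TZVP//B3LYP-D3(BJ)/def2-SVP, in electronic energy in the gas phase, raises the barrier, counted from the reactant at its lowest located minimum, by 5.1 kcal/mol.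

Two levels with other functionals remain, and each is a single point on the same structures. The next one assigns the step a barrier of 27.9 kcal/mol in electronic energy above the reactant at its lowest located minimum at ωB97X-D/def2-SVP//B3LYP-D3(BJ)/def2-SVP in the gas phase. For the two sides it assigns a reaction energy of 2.2 kcal/mol in electronic energy between the separate, relaxed molecules of the two sides at ωB97X-D/def2-SVP//B3LYP-D3(BJ)/def2-SVP in the gas phase. Going from B3LYP-D3(BJ)/def2-SVP to ωB97X-D/def2-SVP//B3LYP-D3(BJ)/def2-SVP, in electronic energy in the gas phase, raises the barrier, counted from the reactant at its lowest located minimum, by 9.7 kcal/mol.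

The final level assigns the step a barrier of 26.8 kcal/mol in electronic energy above the reactant at its lowest located minimum at ωB97M-V/def2-TZVP//B3LYP-D3(BJ)/def2-SVP in the gas phase. For the two sides it assigns a reaction energy of -0.7 kcal/mol in electronic energy between the separate, relaxed molecules of the two sides at ωB97M-V/def2-TZVP//B3LYP-D3(BJ)/def2-SVP in the gas phase. Going from B3LYP-D3(BJ)/def2-SVP to ωB97M-V/def2-TZVP//B3LYP-D3(BJ)/def2-SVP, in electronic energy in the gas phase, raises the barrier, counted from the reactant at its lowest located minimum, by 8.6 kcal/mol.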